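The bond to be made in `CC(=O)c1ccc([C:3](=[CH2:4])[CH2:7][Se@@:2](C)=[O:5])cc1>>CC(=O)c1ccc([C:3]([CH2:4][O:5][Se:2]C)=[CH2:7])cc1` is C4-O5, and the bond to be broken is C7-Se2. As drawn, from left to right, this step is a [2,3]-sigmatropic rearrangement of an allylic sulfoxide or selenoxide (the Mislow-Evans type). The reactant is a selenoxide: Se2 carries the oxygen O5 through a double bond, a methyl group and the methylene carbon C7, and it is a stereocentre as drawn. C7 is joined to C3, the inner carbon of a terminal alkene whose methylene end is C4. C3 also bears a benzene ring, and that ring carries an acetyl group in the para position. The atoms O5, Se2, C7, C3 and C4 form an open chain in the reactant, with O5 and C4 at its two ends, and these two ends are the atoms of the new bond. At the saddle point the reacting atoms form a ring of five atoms. In the same step C3-C7 rises to a double bond, C4-C3 drops to a single bond and Se2-O5 drops to a single bond. The product is `[CH2:7]=[C:3]([CH2:4][O:5][Se:2]C)c1ccc(C(C)=O)cc1`: C7 is now the methylene end of the alkene on C3, C4 is a methylene carbon bearing O5, and Se2 bears O5 and the methyl group through single bonds, which leaves it no stereocentre. Gas phase, electronic energies, barriers from the reactant at its lowest located minimum; the geometries come from B3LYP-D3(BJ)/def2-SVP. Between B3LYP-D3(BJ)/def2-SVP and ωB97M-V/def2-TZVP this step's barrier moves by +6.8 kcal/mol: from 10.5 kcal/mol to 17.3 kcal/mol. Its class, 115 steps computed alike, has a median of +12.1 kcal/mol for that change, with eight of ten from +7.4 kcal/mol to +13.5 kcal/mol: this step lies under the lower end of that span. For a next step computed alike expect the barrier at ωB97M-V/def2-TZVP within 4.7 kcal/mol of its barrier at B3LYP-D3(BJ)/def2-SVP plus the class's median: the sum lay that near in eight of ten or more of the steps counted. This step's own barriers, 10.5 kcal/mol at B3LYP-D3(BJ)/def2-SVP and 17.3 kcal/mol at ωB97M-V/def2-TZVP, differ by 6.8 kcal/mol; adding the median gives 22.6 kcal/mol and leaves 5.3 kcal/mol: outside the allowance. This step is not among the 115 steps counted.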